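Which number should I quote as the barrier of this step?

In `FC(F)(F)[C:3](=[S:4])[O:2][c:1]1ccccc1>>FC(F)(F)[C:3]([S:4][c:1]1ccccc1)=[O:2]`, C1-S4 has to form and C1-O2 has to break. C1 is the ring carbon of the phenyl group, and it moves from O2 to S4. In the drawn product O2-C3 rises to a double bond and C3-S4 drops to a single bond, and the trifluoromethyl group stays on C3. As drawn, from left to right, this step is a 1,3 shift of an aryl group from oxygen to sulfur in O-aryl thiono compounds.

How high is the saddle point between these two structures, and does that height stay put when the kind of energy, the level or the medium is changed? One saddle point can carry several numbers, each correct once its kind of energy, its zero, its level and its medium are named, so let us fix a starting place. Unless something else is named, barriers are counted from the reactant at its lowest located minimum and given in electronic energy, in the gas phase, at ωB97M-V/def2-TZVP//B3LYP-D3(BJ)/def2-SVP. On that footing the step has a barrier of 46.4 kcal/mol in electronic energy above the reactant at its lowest located minimum at ωB97M-V/def2-TZVP//B3LYP-D3(BJ)/def2-SVP in the gas phase.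

Now walk through the kinds of energy, one at a time. With zero-point energy the step has a barrier of 44.5 kcal/mol in electronic energy with zero-point energy above the reactant at its lowest located minimum at ωB97M-V/def2-TZVP//B3LYP-D3(BJ)/def2-SVP in the gas phase. Enthalpy brings a barrier of 44.5 kcal/mol in enthalpy above the reactant at its lowest located minimum at ωB97M-V/def2-TZVP//B3LYP-D3(BJ)/def2-SVP in the gas phase. Free energy comes to a barrier of 45.0 kcal/mol in free energy (harmonic, 1 atm) above the reactant at its lowest located minimum at ωB97M-V/def2-TZVP//B3LYP-D3(BJ)/def2-SVP in the gas phase.

The treatment of low modes after Grimme gives each vibration an entropy between that of a harmonic oscillator and that of a free rotor, closer to the rotor the softer the vibration, and it leaves zero-point energy and enthalpy harmonic. Treated that way, the free energy gives a barrier of 44.6 kcal/mol in free energy (low modes after Grimme, 1 atm) above the reactant at its lowest located minimum at ωB97M-V/def2-TZVP//B3LYP-D3(BJ)/def2-SVP in the gas phase. Changing the standard state brings a barrier of 45.0 kcal/mol in free energy (harmonic, 1 M) above the reactant at its lowest located minimum at ωB97M-V/def2-TZVP//B3LYP-D3(BJ)/def2-SVP in the gas phase and a barrier of 44.6 kcal/mol in free energy (low modes after Grimme, 1 M) above the reactant at its lowest located minimum at ωB97M-V/def2-TZVP//B3LYP-D3(BJ)/def2-SVP in the gas phase.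

Now hold the geometries and change the method: what does each level give? Keeping the structures of the saddle point and of the minima on both sides as B3LYP-D3(BJ)/def2-SVP gave them, the barrier in electronic energy above the reactant at its lowest located minimum in the gas phase is 44.0 kcal/mol at B3LYP-D3(BJ)/def2-SVP, 43.5 kcal/mol at B3LYP/6-31G(d), 46.3 kcal/mol at ωB97X-D/6-311+G(d,p), 46.6 kcal/mol at ωB97X-D/def2-TZVP and 46.4 kcal/mol at ωB97M-V/def2-TZVP. Pair by pair, set against B3LYP-D3(BJ)/def2-SVP, B3LYP/6-31G(d)//B3LYP-D3(BJ)/def2-SVP moves the barrier, counted from the reactant at its lowest located minimum, by 0.5 kcal/mol: the two values count as about the same; both barriers are in electronic energy in the gas phase. In the same way, set against B3LYP-D3(BJ)/def2-SVP, ωB97X-D/6-311+G(d,p)//B3LYP-D3(BJ)/def2-SVP raises the barrier, counted from the reactant at its lowest located minimum, by 2.3 kcal/mol; both barriers are in electronic energy in the gas phase, and set against B3LYP-D3(BJ)/def2-SVP, ωB97X-D/def2-TZVP//B3LYP-D3(BJ)/def2-SVP raises the barrier, counted from the reactant at its lowest located minimum, by 2.6 kcal/mol; both barriers are in electronic energy in the gas phase.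

Last comes the medium, with four continuum treatments. For the first solvent, going from the gas phase to a conductor-like polarizable continuum model of acetonitrile at B3LYP-D3(BJ)/def2-SVP, in electronic energy, moves the barrier, counted from the reactant at its lowest located minimum, by 0.2 kcal/mol: the two values count as about the same, and going from the gas phase to the SMD (solvation model based on density) continuum model of acetonitrile at B3LYP-D3(BJ)/def2-SVP, in electronic energy, moves the barrier, counted from the reactant at its lowest located minimum, by 0.3 kcal/mol: the two values count as about the same. For the second, going from the gas phase to a conductor-like polarizable continuum model of toluene at B3LYP-D3(BJ)/def2-SVP, in electronic energy, moves the barrier, counted from the reactant at its lowest located minimum, by 0.1 kcal/mol: the two values count as about the same, and going from the gas phase to the SMD (solvation model based on density) continuum model of toluene at B3LYP-D3(BJ)/def2-SVP, in electronic energy, moves the barrier, counted from the reactant at its lowest located minimum, by 0.2 kcal/mol: the two values count as about the same.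

Where does the step lead once the aryl group sits on S4? The step has a reaction energy of -10.1 kcal/mol in electronic energy between the minima at the two ends of the path at B3LYP-D3(BJ)/def2-SVP in the gas phase. It also shows a reaction energy of -11.4 kcal/mol in electronic energy between the minima at the two ends of the path at ωB97M-V/def2-TZVP//B3LYP-D3(BJ)/def2-SVP in the gas phase.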